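My question is about this step, `C=C(COC)/[CH:8]=[CH:2]\[CH:9]=[CH:6]/[CH3:7]>>C=C(COC)[CH2:8]/[CH:2]=[CH:9]\[CH:6]=[CH2:7]`: how high is its barrier, and what does its transition state look like?

A forecaster seeing only these structures would think of conjugation first. Read the reactant from its left end: an alkene carrying the methoxymethyl group is joined at C8 to a chain in which C8 and C2 share a double bond, C2 and C9 a single bond, and C9 and C6 a double bond, and C6 holds the methyl carbon C7 with H7 on it. In the product the former H7 sits on C8, which has become saturated, and the double bonds lie between C2 and C9 and between C6 and C7. The step drawn here, read from left to right, is a [1,5]-sigmatropic hydrogen shift. As drawn, H7-C7 breaks and H7-C8 forms. C7-C6 and C9-C2 rise to double bonds, while C6-C9 and C2-C8 drop to single bonds.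

The forecaster reasoned that the reactant would enjoy the conjugation of a triene and that the product would give it up at the saturated C8. It concluded that the step should cost some energy. The methoxymethyl group was thought to be a spectator. The forecaster assumed the intrinsic barrier of an unsubstituted shift of this type as its base, and it expected the lost conjugation to add somewhat to that. The forecaster reasoned that the cost in energy should make the breaking bond H7-C7 a little longer than the forming bond H7-C8. It expected the difference to stay slight, and it concluded that the transition state would be central.

Now to the calculation, starting with the bond that forms. The computed structures give H7-C8 measuring 1.11 Å at the product end of the path and H7-C8 measuring 1.46 Å at the transition state. The forecast of 1.42 Å for H7-C8 came out 0.04 Å too short, which counts as a hit. The bond that breaks comes next, and the optimised structures have H7-C7 measuring 1.10 Å at the reactant end of the path and H7-C7 measuring 1.44 Å at the transition state. The forecast of 1.48 Å for H7-C7 came out 0.04 Å too long, which counts as a hit. H7-C8 at the transition state, 1.46 Å, and H7-C7, 1.44 Å, are about the same.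

The next question is the state of each bond. The bond orders are of Wiberg's kind, in the IAO basis and the charges are IAO charges, at B3LYP-D3(BJ)/def2-SVP. The hydrogen's two bonds appear as H7-C8 with a bond order of 0.44 at the transition state and H7-C7 with a bond order of 0.46. H7-C8 stands at 47% of its change in bond order, and H7-C7 stands at 52% of its change in bond order. On average the two forming and breaking bonds stand at 49% of their change in bond order, with a synchronicity of 0.95 at the transition state. The blind forecast that the transition state would be central holds: the transition state is central. At the transition state, H7-C7 and H7-C8 are about equally far along, and along the path H7-C7 and H7-C8 change together. Along the path the bonds change in one stage.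

The carbon chain deserves a look as well. The two carbon-carbon bonds drawn single in the reactant appear as C7-C6 with a bond order of 1.43 at the transition state and C9-C2 with a bond order of 1.52. The two drawn double there appear as C6-C9 with a bond order of 1.39 and C2-C8 with a bond order of 1.30.

Charges come next, atom by atom. The migrating atom shows H7 with a charge of 0.14 e at the reactant end of the path and H7 with a charge of 0.14 e at the transition state. The carbon that holds it at the start shows C7 with a charge of -0.39 e at the reactant end of the path and C7 with a charge of -0.34 e at the transition state. The carbon that receives it shows C8 with a charge of -0.15 e at the reactant end of the path and C8 with a charge of -0.22 e at the transition state.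

Energy is the remaining question. Here the level is ωB97M-V/def2-TZVP//B3LYP-D3(BJ)/def2-SVP in the gas phase, energies are told in electronic energy and a barrier is measured from the reactant at its lowest located minimum, save where something else is named. For the step as a whole the calculation finds a reaction energy that comes to 0.2 kcal/mol between the reactant and the product, each at its lowest located minimum, in electronic energy at ωB97M-V/def2-TZVP//B3LYP-D3(BJ)/def2-SVP in the gas phase.

Does a surrounding medium move the barrier? Going from the gas phase to a conductor-like polarizable continuum model of toluene at B3LYP-D3(BJ)/def2-SVP, in electronic energy, moves the barrier, counted from the reactant at its lowest located minimum, by 0.1 kcal/mol: the two values count as about the same. Going from the gas phase to a conductor-like polarizable continuum model of acetonitrile at B3LYP-D3(BJ)/def2-SVP, in electronic energy, moves the barrier, counted from the reactant at its lowest located minimum, by 0.3 kcal/mol: the two values count as about the same.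

Now the height of the barrier itself, which was your first question. The barrier in electronic energy above the reactant at its lowest located minimum in the gas phase, always with the saddle point and the minima on both sides as optimised at B3LYP-D3(BJ)/def2-SVP, comes to 38.3 kcal/mol at B3LYP-D3(BJ)/def2-SVP, 39.1 kcal/mol at B3LYP-D3(BJ)/def2-TZVP, 39.7 kcal/mol at M06-2X/6-31G(d), 38.7 kcal/mol at ωB97X-D/def2-SVP and 39.3 kcal/mol at ωB97M-V/def2-TZVP. The blind forecast of 34.0 kcal/mol for the barrier in electronic energy above the reactant at its lowest located minimum at ωB97M-V/def2-TZVP//B3LYP-D3(BJ)/def2-SVP in the gas phase came out 5.3 kcal/mol too low.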